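In `c1(c2c(ncn1)cc(c(OC)c2)OCC1CCN(CC1)C)Nc1c(ccc(N(C[CH:7]=[CH2:6])C(=O)c2ccccc2)[c:5]1)F>>CN1CCC(CC1)COc1cc2ncnc(c2cc1OC)Nc1c(ccc2N(C[CH:7][CH2:6][c:5]21)C(c1ccccc1)=O)F`, C5 is a ring carbon of the fluorinated arene, and it carries the unpaired electron. Its two ring neighbours bear the anilino nitrogen and the amide nitrogen. That amide nitrogen holds a benzoyl group and an allyl arm, whose inner carbon is C7 and whose terminal methylene carbon is C6.

Which bonds change? C6-C5 forms, and C6-C7 turns into a single bond. In the product C7 carries the unpaired electron.

What happens here is a closure of a six-membered ring by an aryl radical at an allyl group.

What would one expect from these structures? The forecaster reasoned that trading a weak pi bond and a reactive aryl radical for a strong single bond should make the step strongly exothermic. It reasoned that the transition state should then be reactant-like, with a long forming bond. The forecaster assumed that an aryl radical would add easily to a terminal alkene. It judged that bending the short tether would add cost, and that the amide nitrogen's preference for planarity would add more. Freezing the allyl rotors should raise the free energy barrier further. The bent approach should also make the forming bond slightly shorter than in an unconstrained addition.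

How long is the forming bond at the saddle point? The reactant has C6-C7 of length 1.32 Å at the reactant end. The saddle point shows C6-C5 of length 2.36 Å at the saddle point, alongside C6-C7 measuring 1.34 Å at the saddle point. The guess of 2.30 Å for C6-C5 was 0.06 Å too short. The product has C6-C5 of length 1.51 Å at the product end, alongside C6-C7 measuring 1.49 Å at the end of the path.

How high does the barrier lie? Gas-phase free energy (1 atm, 298 K, low modes after Grimme) is meant, counted from the reactant-side minimum. Energies and coordinates rest on OrbMol v2 (a neural network potential). The climb comes out as a 7.8 kcal/mol barrier. The blind guess of 9.0 kcal/mol for the barrier proved 1.2 kcal/mol too high. The barrier rests on a single initial conformer.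

And the balance of the step? The calculation places it at a reaction energy of -34.8 kcal/mol from one end of the path to the other. The potential imitates ωB97M-V in def2-TZVPD.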